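Which end of `[CH2-]/[N+](C)=C\CC` bonds to which end of `C=C(C)C`?

Let us first read the two partners as drawn, with their reacting atoms labelled: `CC/[CH:5]=[N+:4](/C)[CH2-:3]` and `C[C:2](C)=[CH2:7]`. The first is a chain of three atoms. C3 at one end is a bare methylene carrying a formal negative charge. N4 in the middle carries a formal positive charge and a methyl group. C5 at the other end is double-bonded to N4 and bears an ethyl group and one hydrogen. The second partner is an alkene with two different ends as well: C7 is a bare methylene, and C2 bears two methyl groups. So each partner offers one unsubstituted carbon and one substituted carbon, and that is where the fork comes from.

There are two ways to pair these ends. In the substituted carbon at unsubstituted carbon path, drawn as `CC/[CH:5]=[N+:4](/C)[CH2-:3].C[C:2](C)=[CH2:7]>>CC[C@@H:5]1[N:4](C)[CH2:3][C:2](C)(C)[CH2:7]1`, C5-C7 and C3-C2 form. In the substituted carbon at substituted carbon path, drawn as `CC/[CH:5]=[N+:4](/C)[CH2-:3].C[C:2](C)=[CH2:7]>>CC[C@H:5]1[N:4](C)[CH2:3][CH2:7][C:2]1(C)C`, C5-C2 and C3-C7 form. Either way a saturated ring of five atoms closes, holding N4, C3, C2, C7 and C5. C5-N4 drops to a single bond, and C2-C7 drops to a single bond too. In the product `CC[C@H:5]1[CH2:7][C:2](C)(C)[CH2:3][N:4]1C` the ring methylene C7 stands between C5 and C2, while in `CC[C@H:5]1[N:4](C)[CH2:3][CH2:7][C:2]1(C)C` C5 and C2 are directly bonded.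

What would one expect before any calculation? The barrier should depend mainly on how the groups on the two partners meet at the new bonds and on how well the orbital lobes overlap. The forecaster reasoned that the substituted carbon at substituted carbon path would push the ethyl group on C5 into the two methyl groups on C2. It thought that C3-C7 could not make up for that meeting. The other pairing should give each new bond at most one substituted partner. The forecaster argued that the lobes would favour that same pairing. The forecaster expected that the substituted carbon at unsubstituted carbon path would have the lower barrier, and that the gap would arise mostly from the avoided meeting of the ethyl and methyl groups.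

What follows is electronic energy at ωB97M-V/def2-TZVP on geometries from B3LYP-D3(BJ)/def2-SVP in the gas phase, with each barrier counted from the separated molecules, wherever nothing else is named. The blind forecast that the substituted carbon at unsubstituted carbon path would have the lower barrier holds: the barrier in electronic energy above the separated molecules at ωB97M-V/def2-TZVP//B3LYP-D3(BJ)/def2-SVP in the gas phase on the substituted carbon at unsubstituted carbon path, 5.0 kcal/mol, is lower than that on the substituted carbon at substituted carbon path, 6.4 kcal/mol. As for the size of that gap, the blind forecast of 3.0 kcal/mol for the gap by which the substituted carbon at unsubstituted carbon path would lie below the other, both barriers taken in electronic energy above the separated molecules at ωB97M-V/def2-TZVP//B3LYP-D3(BJ)/def2-SVP in the gas phase, came out 1.6 kcal/mol too large, which counts as a hit.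

Now walk each path to its transition state. On either path the reacting atoms form a ring of five atoms there, and the question is how far each new bond has come. For that question, bond orders are Wiberg bond orders in the IAO basis, at B3LYP-D3(BJ)/def2-SVP. For the pairing of C5 with C7, C5-C7 at the transition state of the substituted carbon at unsubstituted carbon path, 2.45 Å, and C3-C2, 2.48 Å, are about the same. At the transition state of the substituted carbon at unsubstituted carbon path, C5-C7 and C3-C2 are about equally far along. Turning to the pairing of C5 with C2, C3-C7 at the transition state of the substituted carbon at substituted carbon path, 2.42 Å, is shorter than C5-C2, 2.49 Å. At the transition state of the substituted carbon at substituted carbon path, C3-C7 and C5-C2 are about equally far along.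

With both saddle points in view, the substituted carbon at unsubstituted carbon path is favoured over the substituted carbon at substituted carbon path, of the paths computed. Put as a number, the barrier in electronic energy above the separated molecules at ωB97M-V/def2-TZVP//B3LYP-D3(BJ)/def2-SVP in the gas phase of the substituted carbon at substituted carbon path lies 1.4 kcal/mol above that of the substituted carbon at unsubstituted carbon path.

What sets the two transition states apart? On position along the path, the transition state is early in both paths. The two paths are about the same in the mean share of their change in bond order that the two forming bonds have made and the synchronicity, all at the transition state. Each path ends in its own product, and there the two sides can be compared. The reaction energy in electronic energy between the separate, relaxed molecules of the two sides at ωB97M-V/def2-TZVP//B3LYP-D3(BJ)/def2-SVP in the gas phase on the substituted carbon at substituted carbon path, -67.7 kcal/mol, is higher than that on the substituted carbon at unsubstituted carbon path, -70.4 kcal/mol. Back at the two saddle points, the barrier in electronic energy above the separated molecules at B3LYP-D3(BJ)/def2-SVP in the gas phase on the substituted carbon at unsubstituted carbon path, 1.3 kcal/mol, and that on the substituted carbon at substituted carbon path, 2.2 kcal/mol, are about the same.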